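`C/[CH:5]=[CH:2]/[CH:1]=[CH:7]/CO.FC(F)(F)[CH:9]=[O:6]>>C[C@H:5]1[CH:2]=[CH:1][C@@H:7](CO)[C@@H:9](C(F)(F)F)[O:6]1`

`C/[CH:5]=[CH:2]/[CH:1]=[CH:7]/CO.C[CH:9]=[O:6]>>C[C@H:5]1[CH:2]=[CH:1][C@@H:7](CO)[C@@H:9](C)[O:6]1`

The pair shown is made of two reactions of a single class: from left to right as drawn, a hetero-Diels-Alder reaction of a diene with a heterodienophile each time.

The single change between the two reactions is the group on C9: a trifluoromethyl group in the trifluoromethyl member, a methyl group in the methyl member. The left-hand side of each reaction holds two molecules. One is the same in both members, an open chain of six carbons with double bonds C2-C5 and C7-C1, a methyl group on C5 and a hydroxymethyl group on C7. The other is an aldehyde, with its carbon C9 doubly bonded to O6 and bearing the changed group. The right-hand side of each reaction holds one molecule, a ring of six atoms: C5, C2, C1, C7, C9 and O6. Two bonds form, C7-C9 and C5-O6, and close the ring. No pair of atoms bonded on the left-hand side is parted on the right-hand side. C9-O6, C2-C5 and C7-C1 each drops to a single bond, and C1-C2 rises to a double bond. The changed group sits directly on C9 on both sides, an atom whose bonds change. On the right-hand side, C9 is the ring atom joined to C7 and O6.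

What is compared throughout is the electronic reaction energy in the gas phase; right-hand side less left-hand side, taken between the separate, relaxed molecules of the two sides: that is either member's reaction energy; the same structures, those optimised at B3LYP-D3(BJ)/def2-SVP, are used at both levels; a difference of 1.0 kcal/mol or less is too close to call; above that, the lower reaction energy is the more negative or less positive one. At M06-2X/def2-TZVP, -37.3 kcal/mol is computed as the reaction energy of the trifluoromethyl member, -28.8 kcal/mol as that of the methyl member; the two differ by 8.5 kcal/mol, with the trifluoromethyl member the lower. The reaction energies at ωB97M-V/def2-TZVP are -37.0 kcal/mol (the trifluoromethyl member) and -29.0 kcal/mol (the methyl member), so that the trifluoromethyl member lies 8.0 kcal/mol lower. On paper, the methyl member's reaction forwards and the trifluoromethyl member's backwards add up to an exchange, whose energy is the methyl member's reaction energy less the trifluoromethyl member's. The trifluoromethyl member's reaction energy shifts by +0.3 kcal/mol between M06-2X/def2-TZVP and ωB97M-V/def2-TZVP; the methyl member's shifts by -0.2 kcal/mol; the difference reads +8.5 kcal/mol at M06-2X/def2-TZVP and +8.0 kcal/mol at ωB97M-V/def2-TZVP and so changes by 0.5 kcal/mol. For 527 pairs from 530 reactions of the class, 0.2 kcal/mol is the median size of a difference's change, 0.7 kcal/mol that of a reaction energy's shift; in eight pairs out of ten the change is 0.5 kcal/mol or less; of 373 pairs with a lower member at M06-2X/def2-TZVP, that member is still the lower at ωB97M-V/def2-TZVP in 354, the other one in none, and the call is too close in 19; this pair is part of that count. Looking ahead to the next pair of this class, take the difference at ωB97M-V/def2-TZVP to be its value at M06-2X/def2-TZVP: within 0.5 kcal/mol of that value eight times out of ten; the ranking is kept in 354 of 373 ranked pairs; one reaction energy alone shifts by 0.7 kcal/mol in the median, at least double the 0.2 kcal/mol of a difference; the counts compare one setting with the other and give no verdict on either level. This pair's own difference changes by 0.5 kcal/mol between the two settings, within the rule's 0.5 kcal/mol; and the trifluoromethyl member keeps the lower reaction energy from M06-2X/def2-TZVP to ωB97M-V/def2-TZVP.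

How often such an estimate holds was counted on some computed cases of the class; for further cases it may hold less often.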